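`O=[C:8]1[CH2:5][CH:9]=[CH:7][C@H:2](C2CCCC2)[O:3]1>>O=[C:8]=[O:3].C1CCC(/[CH:2]=[CH:7]/[CH:9]=[CH2:5])C1`

`O=[C:8]1[CH2:5][CH:9]=[CH:7][C@H:2](c2ccco2)[O:3]1>>O=[C:8]=[O:3].c1coc(/[CH:2]=[CH:7]/[CH:9]=[CH2:5])c1`

The two reactions shown share their class: either one, taken from left to right as drawn, is a retro-hetero-Diels-Alder loss of carbon dioxide from a 3,6-dihydro-2-pyranone to a diene.

The cyclopentyl member carries a cyclopentyl group on C2, and the 2-furyl member carries a 2-furyl group on that atom; this is the single change between the two drawings. The cyclopentyl group is a saturated ring of five carbons, while the 2-furyl group is a five-membered ring with one oxygen, joined to C2 through the ring carbon next to that oxygen. On the left-hand side of each reaction stands one molecule, with a six-membered ring made up of C8, C5, C9, C7, C2 and O3, and a carbonyl oxygen on C8. On the right-hand side stand two molecules, carbon dioxide and an open-chain diene. C5-C8 and C2-O3 break, and no bond joins two atoms that are unbonded on the left-hand side. O3-C8 rises to a double bond, in the carbon dioxide that has C8 at its centre. C5-C9 and C7-C2 each rise to a double bond, and C9-C7 drops to a single bond, in the diene chain of C2, C7, C9 and C5. The changed group sits directly on an atom whose bonds change: on the left-hand side on the ring carbon bonded to O3, and on the right-hand side on C2 as a terminal carbon of the diene chain.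

Only the level changes; the reaction energies stay electronic and in the gas phase; the structures of reactants and products were optimised once, at B3LYP-D3(BJ)/def2-SVP, and both levels use them; which member has the lower, that is the more negative, reaction energy is said only for differences above 1.0 kcal/mol; for both members the reaction energy is taken between the separate, relaxed molecules of the two sides, right-hand side less left-hand side.

The cyclopentyl member's reaction energy at M06-2X/def2-TZVP amounts to 3.2 kcal/mol, the 2-furyl member's to -5.0 kcal/mol; the 2-furyl member's reaction energy is the lower of the two, by 8.2 kcal/mol.

At ωB97M-V/def2-TZVP the reaction energy of the cyclopentyl member is 3.7 kcal/mol and that of the 2-furyl member -3.2 kcal/mol; the 2-furyl member's reaction energy is the lower of the two, by 6.9 kcal/mol.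

The 2-furyl member's reaction energy less the cyclopentyl member's equals the energy of an exchange on paper, in which the 2-furyl member's reaction runs forwards and the cyclopentyl member's backwards.

Putting ωB97M-V/def2-TZVP in place of M06-2X/def2-TZVP shifts the cyclopentyl member's reaction energy by +0.5 kcal/mol and the 2-furyl member's by +1.8 kcal/mol: the difference goes from -8.2 kcal/mol to -6.9 kcal/mol, a change of 1.3 kcal/mol.

From 306 reactions of this class 387 pairs were formed and counted: one reaction energy shifts by 0.3 kcal/mol and a pair's difference by 0.3 kcal/mol (median sizes); in eight pairs out of ten the difference changes by 0.6 kcal/mol at most; a lower member can be named at M06-2X/def2-TZVP in 272 pairs: at ωB97M-V/def2-TZVP the same member is lower in 255, the other in none, and the call is too close in 17; that count includes this pair.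

If a further pair from the class is to be judged, the difference at M06-2X/def2-TZVP serves as the estimate at ωB97M-V/def2-TZVP, to within 0.6 kcal/mol eight times out of ten; of the 272 ranked pairs the ranking survives in 255; here the difference is no steadier than a single reaction energy, whose median shift is 0.3 kcal/mol against 0.3 kcal/mol; the accuracy of either level is not what these counts test.

Held against that rule, this pair's difference changes by 1.3 kcal/mol, outside the rule's 0.6 kcal/mol; the ranking is the same both times: the 2-furyl member lies lower at M06-2X/def2-TZVP and at ωB97M-V/def2-TZVP.

How often such an estimate holds was counted on some computed cases of the class; for further cases it may hold less often.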